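The phenoxy member: `Cl[C:1]1=[C:10](Oc2ccccc2)[O:8][C:9](=[O:2])[C:3]1=[O:5]>>[O+:2]#[C-:9].Cl[C:1]([C:10](Oc1ccccc1)=[O:8])=[C:3]=[O:5]`. The 4-fluorophenyl member: `Fc1ccc([C:10]2=[C:1](Cl)[C:3](=[O:5])[C:9](=[O:2])[O:8]2)cc1>>[O+:2]#[C-:9].Fc1ccc([C:10](=[O:8])[C:1](Cl)=[C:3]=[O:5])cc1`.

The pair shown is made of two reactions of a single class: from left to right as drawn, a loss of carbon monoxide from a furan-2,3-dione to an alpha-oxoketene each time.

The phenoxy group on C10 of the phenoxy member is a 4-fluorophenyl group in the 4-fluorophenyl member, and that is the one difference between the two reactions. On the left-hand side of each reaction stands a single molecule, a five-membered ring with a chlorine atom and two carbonyl groups on it. Its ring atoms run C1, C10, O8, C9, C3 and back to C1, with the chlorine on C1, O5 on C3 and O2 on C9. The right-hand side holds two separate molecules: carbon monoxide, made up of C9 and O2, and an open chain in which C10 carries O8 as a carbonyl group and C1, bearing the chlorine, links C10 to the ketene unit of C3 and O5. Two bonds are gone in both reactions, O8-C9 and C9-C3, and no new pair of atoms is bonded on the right-hand side. O8-C10 is a single bond on the left-hand side and a double bond on the right-hand side, and C3-C1 is drawn in the same way. C1-C10 is a double bond on the left-hand side and a single bond on the right-hand side. C9-O2 is a double bond on the left-hand side and a triple bond on the right-hand side. The changed group sits directly on C10 on both sides, and C10 is an atom whose bonds change: O8-C10 and C1-C10.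

For both members the reaction energy is taken between the separate, relaxed molecules of the two sides, right-hand side less left-hand side; at neither level is a structure relaxed again: reactants and products stand as optimised at B3LYP-D3(BJ)/def2-SVP; the reaction energies compared are electronic ones, for the gas phase; lower means further towards the negative; at 1.0 kcal/mol or less apart, two reaction energies are too close to call. At B3LYP-D3(BJ)/def2-SVP the phenoxy member shows a reaction energy of 13.4 kcal/mol, the 4-fluorophenyl member one of 29.0 kcal/mol: the phenoxy member is lower in reaction energy by 15.6 kcal/mol. The phenoxy member's reaction energy at B3LYP-D3(BJ)/def2-TZVP amounts to 7.5 kcal/mol, the 4-fluorophenyl member's to 22.6 kcal/mol; the difference comes to 15.1 kcal/mol, and the lower value belongs to the phenoxy member. On paper, the 4-fluorophenyl member's reaction forwards and the phenoxy member's backwards add up to an exchange, whose energy is the 4-fluorophenyl member's reaction energy less the phenoxy member's. From B3LYP-D3(BJ)/def2-SVP to B3LYP-D3(BJ)/def2-TZVP, -5.9 kcal/mol is the shift of the phenoxy member's reaction energy and -6.4 kcal/mol that of the 4-fluorophenyl member's: the difference goes from +15.6 kcal/mol to +15.1 kcal/mol, a change of 0.5 kcal/mol. For this class the count runs over 345 pairs, which draw on 238 reactions: signs aside, the median is 6.5 kcal/mol for a reaction energy's shift and 0.3 kcal/mol for a difference's change, and 0.7 kcal/mol bounds the change in eight pairs out of ten; of 200 pairs with a lower member at B3LYP-D3(BJ)/def2-SVP, that member is still the lower at B3LYP-D3(BJ)/def2-TZVP in 190, the other one in none, and the call is too close in 10; this pair was itself counted. If a further pair from the class is to be judged, take the difference as it stands at B3LYP-D3(BJ)/def2-SVP and use that value at B3LYP-D3(BJ)/def2-TZVP: eight pairs out of ten stay within 0.7 kcal/mol; the ranking is kept in 190 of 200 ranked pairs; for a single reaction energy the median shift is 6.5 kcal/mol, two times the difference's 0.3 kcal/mol or more; what is measured is the change of level, not the error of either level. This pair: a change of 0.5 kcal/mol in the difference, within the 0.7 kcal/mol that covers eight pairs in ten; the ranking is the same both times: the phenoxy member lies lower at B3LYP-D3(BJ)/def2-SVP and at B3LYP-D3(BJ)/def2-TZVP.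

How often such an estimate holds was counted on some computed cases of the class; for further cases it may hold less often.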